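The first thought on seeing `Fc1cccc(COc2ccc(Nc3nc[n:2]c4sc(-c5ccccc5)cc34)cc2Cl)c1.[CH3:7][Br:5]>>Fc1cccc(COc2ccc(Nc3nc[n+:2]([CH3:7])c4sc(-c5ccccc5)cc34)cc2Cl)c1.[Br-:5]` is of a ring nitrogen and a methyl carbon. The forecaster reasoned that the neutral nitrogen N2 would use its in-plane lone pair to attack C7 from the side opposite Br5. It expected bromide to leave in one concerted step.

What do the drawn structures themselves say? As drawn, from left to right, this step is a displacement of halide from an alkyl halide by the ring nitrogen of a pyridine-type heteroarene. N2-C7 forms and C7-Br5 breaks. In the product N2 bears the methyl group and a formal positive charge, and bromide is an anion.

How high should the barrier be? The forecaster reasoned that two neutral partners would become a charge-separated ion pair with no solvent to stabilise the charges. It argued that this separation would make the barrier costly. It expected the anilino nitrogen to push electron density toward N2 and to help spread the positive charge. The fused thiophene and its phenyl group should add polarisability, and that large framework should help carry the emerging charge. The forecaster judged bromide a good leaving group. Such features should lower the barrier, while the forecaster reasoned that the cost of separating charge would raise it.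

What should the transition state look like? The forecaster reasoned that charge separation would be costly without solvent, and it expected a late transition state. It expected C7-Br5 to be stretched well beyond its normal length and N2-C7 to be fairly advanced.

Now the calculated barrier. The level is a learned one: OrbMol v2, a neural network potential that copies ωB97M-V/def2-TZVPD; only one starting conformer was followed. What follows is free energy (low modes after Grimme, 1 atm) from OrbMol v2 in the gas phase, with each barrier counted from the complex of the two partners, wherever nothing else is named. The climb comes out as a 33.5 kcal/mol barrier. The blind forecast of 25.0 kcal/mol for the barrier was 8.5 kcal/mol too low.

Next, the geometry and bonding at the saddle point. The charges are GFN2-xTB charges and the bond orders are of Wiberg's kind from GFN2-xTB, on the potential's geometries. The three reacting atoms form an angle N2-C7-Br5 of 180° at the transition state. The two changing bonds have an N2-C7 bond order of 0.39 at the transition state and a C7-Br5 bond order of 0.55. Between the two partners, the substrate has given up charge at the transition state, and the bromomethane has taken up charge at the transition state.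

How long are the two bonds? The reference lengths are C7-Br5 measuring 1.94 Å at the reactant end of the path and N2-C7 measuring 1.46 Å at the product end of the path. The new bond at the saddle point has N2-C7 measuring 1.91 Å at the transition state. The forecast of 2.00 Å for N2-C7 was 0.09 Å too long, which counts as a hit. The bond to bromine has C7-Br5 measuring 2.49 Å. The forecast of 2.42 Å for C7-Br5 was 0.07 Å too short, which counts as a hit.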